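`C[C:2](=[O:4])[CH:7]=[C:6]=[O:5].COC(=O)[CH:3]=[O:9]`

The bonds to make are O4-C3 and C6-O9, in `C[C:2](=[O:4])[CH:7]=[C:6]=[O:5].COC(=O)[CH:3]=[O:9]>>COC(=O)[C@H:3]1[O:4][C:2](C)=[CH:7][C:6](=[O:5])[O:9]1`. As drawn, from left to right, this step is a [4+2] cycloaddition of an alpha-oxoketene with a carbonyl compound to a 1,3-dioxin-4-one. Those two bonds form, and nothing drawn breaks outright: every atom of both molecules ends up in the product. The rest is a reshuffling of double bonds. O4-C2, C7-C6 and C3-O9 each drop to a single bond, and C2-C7 rises to a double bond.

Take the molecules in turn. `C[C:2](=[O:4])[CH:7]=[C:6]=[O:5]` is a ketene: C7 is doubly bonded to C6, and C6 is doubly bonded to O5. C7 also carries one hydrogen and an acetyl group, whose carbonyl carbon C2 bears a methyl group and the oxygen O4. Read along the chain, O4, C2, C7 and C6 make up the four-atom part of the cycloaddition, with the single bond C2-C7 between two double bonds. `COC(=O)[CH:3]=[O:9]` is methyl glyoxylate. Its aldehyde carbon C3 has one hydrogen, a double bond to O9 and the methyl ester group, and C3 and O9 are the two-atom part. The chain's end atom O4 goes to C3, and its other end atom C6 goes to O9.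

The product `COC(=O)[C@H:3]1[O:4][C:2](C)=[CH:7][C:6](=[O:5])[O:9]1` holds a new six-membered ring of O4, C2, C7, C6, O9 and C3. C3 now bears two ring oxygens beside its hydrogen and the ester group, and it is a stereocentre as drawn. C2 has its methyl group and a ring double bond to C7, and C6 now bears O9 beside its carbonyl oxygen O5.

Gas phase, electronic energies, barriers from the complex of the two partners; the geometries come from B3LYP-D3(BJ)/def2-SVP. A complex of the two molecules lies 9.6 kcal/mol below them at B3LYP-D3(BJ)/def2-SVP, and the saddle point 3.0 kcal/mol below them: counted from the separated molecules the barrier would be negative, so the barriers here count from the complex. The depth of the complex is no sharp number here: in a double-zeta basis close partners borrow each other's basis functions, and that lowers both the complex and the transition state by a few kcal/mol against the separated molecules. This step's barrier is 6.6 kcal/mol at B3LYP-D3(BJ)/def2-SVP and 9.8 kcal/mol at ωB97M-V/def2-TZVP: it moves by +3.2 kcal/mol. Over 248 steps of the class, computed alike, that change has a median of +3.2 kcal/mol; its middle eight tenths run from +2.1 kcal/mol to +3.8 kcal/mol: this step lies inside that span. A next step of this class computed alike: its barrier at B3LYP-D3(BJ)/def2-SVP plus the class's median, give or take 1.1 kcal/mol, is what to expect at ωB97M-V/def2-TZVP: it held in eight of ten or more of these steps. For this step too the sum came within the allowance: 9.8 kcal/mol, 0.0 kcal/mol from its barrier at ωB97M-V/def2-TZVP; without the median added the miss is 3.2 kcal/mol; this step is one of the 248 steps counted.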